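`CCC/[C:4](C)=[S+:5]/[O-:8].C[C:9]#[C:2]Br`

Let me think this through. Both reactions share the alkyne `C[C:9]#[C:2]Br`, with a methyl group on C9 and bromine on C2. Both also share, in the other partner, the unit of C4, S5 and O8, with a methyl group on C4. I write out the propyl case in full, atoms labelled: `CCC/[C:4](C)=[S+:5]/[O-:8].C[C:9]#[C:2]Br>>CCC[C@:4]1(C)[S:5][O:8][C:2](Br)=[C:9]1C`. I read the bonds off it. C4-C9 forms. O8-C2 forms. C4-S5 drops to a single bond. C9-C2 drops to a double bond. The product ring holds five atoms: C4, S5, O8, C2 and C9.

Now the one change. I swap the propyl group on C4 for a pentafluorophenyl group, which gives this partner: `C/[C:4](=[S+:5]\[O-:8])c1c(F)c(F)c(F)c(F)c1F`. The varied group sits directly on C4, an atom that gains a bond in this step. That placing is worth keeping in mind.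

I have three questions. How high is the barrier in each member? What do the two new bonds look like at each transition state? Where does each step end?

I need an energy scale now. What follows is electronic energy at ωB97M-V/def2-TZVP on geometries from B3LYP-D3(BJ)/def2-SVP in the gas phase wherever nothing else is named, with each barrier counted from the separated molecules. I take the barrier straight away. The calculation says that from the pentafluorophenyl member to the propyl member the barrier in electronic energy above the separated molecules at ωB97M-V/def2-TZVP//B3LYP-D3(BJ)/def2-SVP in the gas phase goes up by 1.2 kcal/mol, from 25.9 kcal/mol to 27.1 kcal/mol.

Now I look at the two transition states. In each member the reacting atoms form a ring of five atoms. I start with C4-C9, the new bond on the atom that carries the varied group. Then I take O8-C2, the other new bond, which joins the oxygen to the bromine-bearing carbon. How long is each one, and what share of its change has each one made? I fix the measure for that. By bond order is meant the Wiberg bond order in the IAO basis, at B3LYP-D3(BJ)/def2-SVP. I compare the two members bond by bond. The two members are about the same in the C4-C9 distance, the O8-C2 distance, the share of its change in bond order that C4-C9 has made and the share of its change in bond order that O8-C2 has made, all at the transition state.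

Where on the path does the saddle point sit? Computed for the pair, the transition state is early in both members.

I move on to the far end of the step, the closed ring with its new bonds in place. As computed, the reaction energy in electronic energy between the separate, relaxed molecules of the two sides at ωB97M-V/def2-TZVP//B3LYP-D3(BJ)/def2-SVP in the gas phase for the propyl member, -51.1 kcal/mol, is lower than that for the pentafluorophenyl member, -49.4 kcal/mol.

One last question: how does the barrier pair look on the energies of the geometry method itself? In the calculation, the barrier in electronic energy above the separated molecules at B3LYP-D3(BJ)/def2-SVP in the gas phase for the propyl member, 17.8 kcal/mol, is higher than that for the pentafluorophenyl member, 15.7 kcal/mol.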